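Look at the reactant with me, `C[C:9](=[C:2](O)O)/[C:4](C)=[CH:6]\C`. What sits on the four reacting carbons? C2 carries two hydroxyl groups. C9 and C4 each carry a methyl group. C6 carries a methyl group and a hydrogen. As drawn, C2 is doubly bonded to C9, C4 is doubly bonded to C6, and a single bond joins C9 and C4.

Which bonds does each channel change? In channel 1, written `C[C:9](=[C:2](O)O)/[C:4](C)=[CH:6]\C>>C[C:9]1=[C:4](C)[CH:6](C)[C:2]1(O)O`, one new bond, C2-C6, forms and a ring of four carbons closes. C2-C9 drops to a single bond, C4-C6 drops to a single bond, and C9-C4 rises to a double bond. In channel 2, written `C[C:9](=[C:2](O)O)/[C:4](C)=[CH:6]\C>>C[C:9]12[C:2](O)(O)[C:4]1(C)[CH:6]2C`, there are two new bonds: C2-C4 forms and C9-C6 forms. There too C2-C9 drops to a single bond and C4-C6 drops to a single bond. The product `CC1C2(C)C(O)(O)C12C` has two three-membered rings that share one bond. In both channels the reacting atoms at the saddle point make a ring of four atoms.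

What would you say with the drawings alone? The forecaster reasoned that channel 1 needs only one new bond between the two outer carbons. It reasoned that the central bond would keep those two carbons near each other. The forecaster pictured channel 2 as a fold of the four carbons onto themselves, and it thought that two bonds made at once should demand far more distortion. It thought that the conjugation would be almost gone before either new bond could count for much. The forecaster expected that channel 1 would have the lower barrier and that the gap would be large.

Now the saddle points. A word on terms: by bond order is meant the Wiberg bond order in the IAO basis, by charge the IAO charge, at B3LYP-D3(BJ)/def2-SVP on the data set's geometries. On position, the transition state of channel 1 is central, and the transition state of channel 2 is late. How far have the new bonds of channel 2 come? The calculation finds that the two forming bonds have made 68% of their change in bond order on average at the transition state of channel 2. On the two of them side by side: at the transition state of channel 2, C9-C6 is less advanced than C2-C4. The calculation also gives a synchronicity of 0.78 at the transition state of channel 2. And the carbon with the two hydroxyl groups? There the charge on C2 at the transition state of channel 1, 0.40 e, and that at the transition state of channel 2, 0.39 e, are about the same.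

How high are the barriers? The convention comes before any energy: unless something else is named, an energy here is an electronic energy at B3LYP-D3/TZVP in the gas phase, and a barrier is counted from the reactant as the data set optimised it on its own. The energies are the RGD1 data set's own, at B3LYP-D3/TZVP; the set assigned each saddle point to its reaction with a trained classifier and reports no path followed from any of them at a DFT level; bond orders and charges are ours, at B3LYP-D3(BJ)/def2-SVP on the data set's geometries. On which barrier lies below the other: the blind forecast that channel 1 would have the lower barrier holds: the barrier in electronic energy at B3LYP-D3/TZVP in the gas phase (above the reactant as the data set optimised it on its own) on channel 1, 47.9 kcal/mol, is lower than that on channel 2, 79.1 kcal/mol. By the calculation, the barrier in electronic energy at B3LYP-D3/TZVP in the gas phase (above the reactant as the data set optimised it on its own) of channel 2 lies 31.2 kcal/mol above that of channel 1. On the size of that gap: the blind forecast of 28.0 kcal/mol for the gap by which channel 1 would lie below the other, both barriers taken in electronic energy at B3LYP-D3/TZVP in the gas phase (above the reactant as the data set optimised it on its own), came out 3.2 kcal/mol too small. On the two product sides, the calculation finds that the reaction energy in electronic energy at B3LYP-D3/TZVP in the gas phase (between the molecules of the two sides, each as the data set optimised it on its own) on channel 1, 8.1 kcal/mol, is lower than that on channel 2, 30.8 kcal/mol. The verdict of the calculation is that channel 1 is favoured over channel 2, of the channels that the data set holds from this reactant.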